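`N#CC[C:2]#[N+:3][S-:6].CS[CH:1]=[CH2:7]>>CS[C@H:1]1[C:2](CC#N)=[N:3][S:6][CH2:7]1`

`[CH:2]#[N+:3][S-:6].CS[CH:1]=[CH2:7]>>CS[C@H:1]1[CH:2]=[N:3][S:6][CH2:7]1`

Read from left to right, both reactions drawn here are of one class: each is a 1,3-dipolar cycloaddition of a nitrile sulfide to an alkene.

The cyanomethyl member and the hydrogen member start from the same alkene, methyl vinyl sulfide, with a methylthio group on C1 and C7 as the bare methylene end of the double bond C1-C7. The other molecule in each is a chain of three atoms, C2, N3 and S6 in a row, drawn with a triple bond C2-N3, a positive charge on N3 and a negative charge on S6. The bond changes are the same in both reactions. Two bonds form: C2-C1 and S6-C7. No bond breaks outright. C1-C7 drops to a single bond, and C2-N3, drawn triple, is a double bond in the product. The one change between the reactions is the group on C2, a reacting atom that gains a bond, so the change sits directly on the reacting atoms. In the cyanomethyl member that group is a methylene carrying a cyano group; in the hydrogen member it is a plain hydrogen. Each product is a five-membered ring of C1, C2, N3, S6 and C7, with nitrogen and sulfur bonded to each other. The methylthio group stays on C1, and the group on C2 stays there too.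

Which barrier is the lower is said only for gaps over 1.0 kcal/mol; both members' barriers are counted from the separated molecules; the geometries come from B3LYP-D3(BJ)/def2-SVP for both levels; electronic energy and the gas phase apply to every barrier here.

At B3LYP-D3(BJ)/def2-SVP the calculation gives 2.1 kcal/mol for the cyanomethyl member and 5.9 kcal/mol for the hydrogen member: the cyanomethyl member has the lower barrier, by 3.8 kcal/mol.

At B3LYP-D3(BJ)/def2-TZVP the barrier is 5.2 kcal/mol for the cyanomethyl member and 8.3 kcal/mol for the hydrogen member; between the two lies a gap of 3.1 kcal/mol, the cyanomethyl member being the lower.

With the change of level the cyanomethyl member's barrier moves by +3.1 kcal/mol and the hydrogen member's by +2.4 kcal/mol; the gap, the hydrogen member's barrier less the cyanomethyl member's, goes from +3.8 kcal/mol to +3.1 kcal/mol: a move of 0.7 kcal/mol.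

For the 522 pairs counted in this class, which 364 reactions make up, 2.7 kcal/mol is the median size of a barrier's move and 0.4 kcal/mol that of a gap's; eight of ten gaps move by 0.8 kcal/mol or less; counted over the 284 pairs whose gap is called at B3LYP-D3(BJ)/def2-SVP: the same order at B3LYP-D3(BJ)/def2-TZVP in 254, the other order in none, too close to call in 30; the count takes in this pair too.

Turning to a further pair of the class, the gap at B3LYP-D3(BJ)/def2-SVP carries over to B3LYP-D3(BJ)/def2-TZVP as it is, within 0.8 kcal/mol in eight cases of ten; against a gap's 0.4 kcal/mol, a barrier's own median move is 2.7 kcal/mol: twice as much or more; these numbers are on the change of level alone, not on how true either level is.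

Here the gap moves by 0.7 kcal/mol, which is within the allowance of 0.8 kcal/mol; the order of the two holds, with the cyanomethyl member the lower at B3LYP-D3(BJ)/def2-SVP as at B3LYP-D3(BJ)/def2-TZVP.

How often such an estimate holds was counted on some computed cases of the class; for further cases it may hold less often.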